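Seeing the two structures, the forecaster thought of a ring closure in which both new bonds would be made in a single transition state. The structures first, for my own reference: partner A is `[CH2-:4]/[N+:9](C)=[CH:3]\C#N`, which bears C3, C4 and N9, and partner B is `[CH2:5]=[CH:6]C`, which bears C5 and C6. In partner A the positively charged N9 sits between the methylene carbon C4 and the carbon C3, and C3 bears the cyano group. In partner B the terminal carbon is C5, and C6 bears the methyl group. As drawn, C3-C6 forms and C4-C5 forms, and the product `C[C@H]1CCN(C)[C@H]1C#N` is a five-membered ring with one nitrogen in it.

The forecaster reasoned that the two ends of partner A are not equivalent. It reasoned that the cyano group would pull density onto itself and stabilise the C3 end, so that C4 should be the end that reaches out more readily. To the forecaster the terminal carbon C5 was the most accessible site of partner B, while C6 was thought to be harder to reach on account of its methyl group. The forecaster concluded that C4-C5 should be the tighter contact at the saddle point and that C3-C6 should be noticeably longer. For the barrier, the forecaster argued that partner A should be very reactive, but that the lack of any activating group on partner B would keep the climb clear of the near-barrierless regime. The forecaster assumed a strong release of energy on ring closure, and it reasoned that the saddle point should therefore come early, with both new bonds expected to be still long.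

Now the computed geometry. The optimised saddle point, which has the exo shape, has C3-C6 at 2.62 Å at the transition state. On this contact, the forecast of 2.45 Å for C3-C6 was 0.17 Å too short. The other new bond comes next: the same structure has C4-C5 at 2.26 Å. The forecast of 2.20 Å for C4-C5 was 0.06 Å too short, which counts as a hit. For scale, the ring once closed has C3-C6 at 1.57 Å at the product end of the path and C4-C5 at 1.52 Å.

How far have the bonds come at that point? A note on definitions: by bond order is meant the Wiberg bond order in the IAO basis, by charge the IAO charge, at B3LYP-D3(BJ)/def2-SVP. In the calculation C3-C6 has made 22% of its change in bond order at the transition state, and C4-C5 has made 31% of its change in bond order. As a single figure, on average the two forming bonds stand at 27% of their change in bond order. Regarding the place of the saddle point on the path, the blind forecast that the transition state would be early holds: the saddle point is early.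

Energies go at the end of these notes. The convention: unless something else is named, an energy here is an electronic energy at ωB97M-V/def2-TZVP on geometries from B3LYP-D3(BJ)/def2-SVP in the gas phase, and a barrier is counted from the complex of the two partners. Ring closure comes with a -58.2 kcal/mol reaction energy in electronic energy between the minima at the two ends of the path at ωB97M-V/def2-TZVP//B3LYP-D3(BJ)/def2-SVP in the gas phase. The climb to the saddle point comes out as a 7.8 kcal/mol barrier in electronic energy above the complex of the two partners at ωB97M-V/def2-TZVP//B3LYP-D3(BJ)/def2-SVP in the gas phase. For the height of the climb, the blind forecast of 10.5 kcal/mol for the barrier in electronic energy above the complex of the two partners at ωB97M-V/def2-TZVP//B3LYP-D3(BJ)/def2-SVP in the gas phase was 2.7 kcal/mol too high.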